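`N#Cc1ccc([C:7]2=[CH:9][CH:5]=[CH:1][CH2:4][S:6](=O)(=O)[CH2:10]2)cc1>>N#Cc1ccc([C:7](/[CH:9]=[CH:5]\[CH:1]=[CH2:4])=[CH2:10])cc1.O=[S:6]=O`

`CO[C:7]1=[CH:9][CH:5]=[CH:1][CH2:4][S:6](=O)(=O)[CH2:10]1>>CO[C:7](/[CH:9]=[CH:5]\[CH:1]=[CH2:4])=[CH2:10].O=[S:6]=O`

Taken from left to right as drawn, the one reaction is a cheletropic loss of sulfur dioxide from a 2,7-dihydrothiepine 1,1-dioxide to a hexa-1,3,5-triene whose middle double bond is cis along the chain and so is the other.

The 4-cyanophenyl member and the methoxy member each have one molecule on the left-hand side, a seven-membered ring that holds a sulfonyl group, and two molecules on the right-hand side, an open-chain triene and sulfur dioxide. On the left-hand side, S6 is bonded to the methylene carbons C4 and C10, and C1, C5, C9 and C7 complete the ring between those two carbons, with double bonds at C1-C5 and C9-C7. Two bonds break, C4-S6 and C10-S6, and S6 leaves the drawing of the triene with its two oxygens. C1-C5 and C9-C7 each drop to a single bond. C4-C1, C5-C9 and C7-C10 each rise to a double bond. The right-hand side holds no bond between atoms that are unbonded on the left-hand side.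

The one group that is changed stands on C7 on both sides: the 4-cyanophenyl group in the 4-cyanophenyl member, bonded through a carbon of its phenyl ring, and the methoxy group in the methoxy member, bonded through its oxygen. C7 is itself an atom whose bonds change. It carries no bond to S6: C10 stands between the two on the left-hand side, and C4 is reached from C7 through C9, C5 and C1. The cyano group of the 4-cyanophenyl member stands further off, on the phenyl ring.

Either member's reaction energy is a difference between the separate, relaxed molecules of the two sides: right-hand side less left-hand side; the four reaction energies are computed at B3LYP-D3(BJ)/def2-SVP for the gas phase; the same structures, optimised at B3LYP-D3(BJ)/def2-SVP, are used for both kinds of energy, and the harmonic frequencies come from that level; lower means more negative or less positive, and a lower member is named only where the two differ by more than 1.0 kcal/mol; free energy is meant at 298.15 K, with each molecule as an ideal gas at 1 atm; one molecule ends as two in both reactions: translation and rotation are gained at the cost of vibration, a gain of entropy that the free energy counts and the electronic energy does not. In electronic energy the 4-cyanophenyl member shows a reaction energy of 16.8 kcal/mol, the methoxy member one of 12.8 kcal/mol: a difference of 4.0 kcal/mol, and the methoxy member lies lower. In free energy, -1.5 kcal/mol is computed as the reaction energy of the 4-cyanophenyl member, -5.0 kcal/mol as that of the methoxy member; the methoxy member's reaction energy is the lower of the two, by 3.5 kcal/mol. On paper, the methoxy member's reaction forwards and the 4-cyanophenyl member's backwards add up to an exchange, whose energy is the methoxy member's reaction energy less the 4-cyanophenyl member's. As the kind of energy changes, the 4-cyanophenyl member's reaction energy shifts by -18.3 kcal/mol, the methoxy member's by -17.8 kcal/mol; the difference between the two changes by 0.5 kcal/mol, from -4.0 kcal/mol to -3.5 kcal/mol. From 92 reactions of this class 128 pairs were formed and counted: by size, reaction energies shift by 17.9 kcal/mol in the median and differences change by 0.3 kcal/mol; eight in ten differences change by no more than 0.7 kcal/mol; of 82 pairs with a lower member in electronic energy, that member is still the lower in free energy in 75, the other one in none, and the call is too close in 7; this pair was itself counted. On a further pair from this class, take the difference as it stands in electronic energy and use that value in free energy: eight pairs out of ten stay within 0.7 kcal/mol; the lower member stays the lower in 75 of 82 pairs that can be ranked; single reaction energies are shifted at least twice as much, 17.9 kcal/mol against 0.3 kcal/mol in the median; agreement between the two settings is counted; the accuracy of the harmonic treatment is a separate matter. Carried over unchanged, this pair's difference would be off by 0.5 kcal/mol, within the 0.7 kcal/mol allowed; and the methoxy member keeps the lower reaction energy from electronic energy to free energy.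

How often such an estimate holds was counted on some computed cases of the class; for further cases it may hold less often.

B3LYP-D3(BJ)/def2-SVP puts the electronic reaction energies too low: on the same geometries ωB97M-V/def2-TZVP gives +23.0 kcal/mol for the 4-cyanophenyl member and +21.4 kcal/mol for the methoxy member. In free energy that makes +4.7 kcal/mol for the 4-cyanophenyl member and +3.6 kcal/mol for the methoxy member, which is uphill, not downhill.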